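Look at the two furans as drawn, `CO[c:4]1[cH:1][cH:5][cH:6]o1` and `CS[c:4]1[cH:1][cH:5][cH:6]o1`. Each carries one group on C4, the ring carbon beside the ring oxygen: a methoxy group in the first, a methylthio group in the second. The partner is the same in both, `[CH2:9]=[CH:7]C=O`, with its aldehyde group on C7 and a methylene end at C9. Where does the change sit? Right on a reacting atom, as you can see from the reaction: two bonds form, C4-C9 and C6-C7. In the same step C1-C5 rises to a double bond and C9-C7 drops to a single bond. At the transition state the reacting atoms form a ring of six atoms, and the path you are looking at is exo, with the aldehyde's carbonyl group s-cis to the reacting C9-C7 double bond. Only the atom attached to C4 differs, oxygen in one member and sulfur in the other.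

What would you expect from the drawings alone? The forecaster reasoned that methoxy is the stronger donor of the two. It reasoned that the oxygen lone pair should overlap well with the ring. The forecaster judged that the sulfur lone pair would overlap poorly with the ring carbon. It also expected the methylthio group to take up extra room at C4. The forecaster concluded that both effects would point one way. It expected the methoxy member to have the lower barrier by a gap that it named.

The level is ωB97M-V/def2-TZVP//B3LYP-D3(BJ)/def2-SVP in the gas phase and the energies are given in electronic energy, unless something else is named; a barrier is counted from the separated molecules. On the order of the two members, the blind forecast that the methoxy member would have the lower barrier holds: the barrier in electronic energy above the separated molecules at ωB97M-V/def2-TZVP//B3LYP-D3(BJ)/def2-SVP in the gas phase for the methoxy member, 17.6 kcal/mol, is lower than that for the methylthio member, 19.0 kcal/mol. The blind forecast of 1.5 kcal/mol for the gap by which the methoxy member would lie below the other, both barriers taken in electronic energy above the separated molecules at ωB97M-V/def2-TZVP//B3LYP-D3(BJ)/def2-SVP in the gas phase, came out 0.1 kcal/mol too large, which counts as a hit. So what does the swap of oxygen for sulfur do, read from one member to the other? The barrier in electronic energy above the separated molecules at ωB97M-V/def2-TZVP//B3LYP-D3(BJ)/def2-SVP in the gas phase of the methylthio member lies 1.4 kcal/mol above that of the methoxy member.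

Now you go to the transition states, and one convention comes along: the charges are IAO charges and the bond orders are of Wiberg's kind, in the IAO basis, at B3LYP-D3(BJ)/def2-SVP. The group sits on C4, and the bond to ask about next is the one closing on that carbon, C4-C9, with C6-C7 at the far end of the furan as its counterpart. Take the methoxy member: C4-C9 at the transition state of the methoxy member, 1.96 Å, is shorter than C6-C7, 2.31 Å, and C4-C9 is further along than C6-C7 at the transition state of the methoxy member. Now the methylthio member: C4-C9 at the transition state of the methylthio member, 1.94 Å, is shorter than C6-C7, 2.33 Å, and at the transition state of the methylthio member, C6-C7 is less advanced than C4-C9. Where on the path do they stand? The transition state is central in both members. Lay the two members side by side and you read this: the two members are about the same in the C4-C9 distance, the C6-C7 distance, the charge on C6 and the charge on C7, all at the transition state.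

What about the charge on the carbon that carries the group? The charge on C4 at the transition state of the methylthio member, 0.09 e, is more negative than that at the transition state of the methoxy member, 0.39 e. And at the methylene end, the other atom of the new bond? The charge on C9 at the transition state of the methylthio member, -0.25 e, is more positive than that at the transition state of the methoxy member, -0.28 e.

Where does the step end, once both rings have closed? The reaction energy in electronic energy between the separate, relaxed molecules of the two sides at ωB97M-V/def2-TZVP//B3LYP-D3(BJ)/def2-SVP in the gas phase for the methoxy member, -16.4 kcal/mol, is lower than that for the methylthio member, -13.8 kcal/mol.

And the barriers from the method that built the geometries? The barrier in electronic energy above the separated molecules at B3LYP-D3(BJ)/def2-SVP in the gas phase for the methoxy member, 13.1 kcal/mol, is lower than that for the methylthio member, 14.4 kcal/mol.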